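`[CH2:5]=[O+:2][O-:7].CC(=O)/[CH:8]=[CH:4]/Cl`

On seeing the structures, the forecaster thought of a dipole whose two ends differ in character. In the forecaster's view, the terminal oxygen O7 would be the nucleophilic end and the methylene carbon C5 would be the electrophilic end. The forecaster reasoned that the acetyl group on C8 would pull electron density out of the double bond, and that the chlorine on C4 would add an inductive pull. It thought that O7 would therefore reach toward C4 readily, so that the oxygen-carbon contact should be the tighter of the two at the saddle point. The carbon-carbon contact was expected to remain the more open one. The forecaster argued that a carbonyl oxide should be a very reactive dipole with small frontier gaps toward an alkene. It reasoned that the alkene at hand should bring the barrier down further. The forecaster concluded that the barrier should still stand above the separated molecules. The forecaster pictured a ring still unclosed at the saddle point, and it expected a geometry that would still look like the two molecules apart.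

What the drawn structures themselves say is brief. The reaction is `[CH2:5]=[O+:2][O-:7].CC(=O)/[CH:8]=[CH:4]/Cl>>CC(=O)[C@H:8]1[CH2:5][O:2][O:7][C@@H:4]1Cl`. As for names, partner A is `[CH2:5]=[O+:2][O-:7]`, which bears O2, C5 and O7, and partner B is `CC(=O)/[CH:8]=[CH:4]/Cl`, which bears C4 and C8. C5-C8 forms and O7-C4 forms, and the product `CC(=O)[C@H]1COO[C@@H]1Cl` holds a five-membered ring with two neighbouring oxygen atoms. The transition state that was located is the exo one, with the enone s-cis, and it carries a single imaginary frequency of 189i cm-1.

The geometry comes before any energy. The optimised saddle point has C5-C8 measuring 2.57 Å at the transition state, against C5-C8 measuring 1.55 Å at the product end of the path. On this carbon-carbon distance, the blind forecast of 2.45 Å for C5-C8 at the transition state was 0.12 Å too short, which counts as a hit. The other contact of the ring is found with O7-C4 measuring 2.31 Å, and the closed ring shows O7-C4 measuring 1.39 Å at the product end of the path. The blind forecast of 2.05 Å for O7-C4 at the transition state was 0.26 Å too short.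

How far the bonding has come is a separate question from the distances, and it needs a convention: charges are IAO charges and bond orders are Wiberg bond orders in the IAO basis, at B3LYP-D3(BJ)/def2-SVP. By that count the bond order of C5-C8 at the transition state, 0.16, and that of O7-C4, 0.20, are about the same. The two bonds that give up order within the partners are described by a bond order of 1.48 for C5-O2 at the transition state and a bond order of 1.60 for C8-C4. Set against the product values, C5-C8 has covered 17% of the way to its product bond order, and O7-C4 has covered 18% of the way to its product bond order. Regarding the place of the saddle point on the path, the blind forecast that the transition state would be early holds: this is an early transition state.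

The motion along the imaginary mode can be divided between the two contacts: of the stretching of the two forming bonds in the imaginary mode, C5-C8 makes up 56%. The exchange of charge between the molecules is described by a net charge of 0.02 e on partner A at the transition state.

The energies remain. Their convention is this: the level is M06-2X/def2-TZVP//B3LYP-D3(BJ)/def2-SVP in the gas phase and the energies are given in electronic energy, unless something else is named; a barrier is counted from the separated molecules. A decomposition is available at the level of the geometry, where the 2.2 kcal/mol of electronic energy to distort partner A, the 3.5 kcal/mol of electronic energy to distort partner B and the electronic interaction energy of -12.1 kcal/mol between them add up to the barrier of -6.4 kcal/mol in electronic energy above the separated molecules at B3LYP-D3(BJ)/def2-SVP in the gas phase. For the continuum models, going from the gas phase to the SMD (solvation model based on density) continuum model of acetonitrile at B3LYP-D3(BJ)/def2-SVP, in electronic energy, raises the barrier, counted from the separated molecules, by 1.6 kcal/mol. The ring closure as a whole is characterised by a reaction energy in electronic energy between the separate, relaxed molecules of the two sides at M06-2X/def2-TZVP//B3LYP-D3(BJ)/def2-SVP in the gas phase that comes to -70.0 kcal/mol. Single points with other functionals on the same geometries include a barrier in electronic energy above the separated molecules at ωB97X-D/6-311+G(d,p)//B3LYP-D3(BJ)/def2-SVP in the gas phase that comes to -2.3 kcal/mol. The reference calculation yields a barrier in electronic energy above the separated molecules at M06-2X/def2-TZVP//B3LYP-D3(BJ)/def2-SVP in the gas phase that comes to -2.8 kcal/mol. For that quantity, the blind forecast of 6.0 kcal/mol for the barrier in electronic energy above the separated molecules at M06-2X/def2-TZVP//B3LYP-D3(BJ)/def2-SVP in the gas phase was 8.8 kcal/mol too high.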